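The question is what barrier this step has at two levels of theory, where it stands among the steps of its class, and what to allow for on a next step of that class. In the reaction as drawn, `C/[C:7](=[N:4]/[C:9](O)=[CH2:6])[CH2:3]C>>C[C-:7]=[N+:4]=[C:9](O)[CH2:6][CH2:3]C`, a methyl group and an ethyl group sit on C7, with C3 as the ethyl group's methylene carbon, a hydroxyl group sits on C9, and C6 is a methylene end. The steps classed with this one are steps that start from one molecule, taken from a public data set and computed anew; they share one pattern of bonds with it: a carbon-carbon bond forms, a carbon-carbon bond breaks, a carbon-nitrogen single bond becomes a double bond and a carbon-carbon double bond becomes a single bond. Of a structure only the changing bonds, and which of them have an atom in common, decide on membership; 9 non-hydrogen atoms is the largest member's size. The reactant `[CH2:6]=[C:9](O)/[N:4]=[C:7](/C)[CH2:3]C` is an open chain in which C7 is double-bonded to N4, N4 is single-bonded to C9, and C9 is double-bonded to C6. C3 and its methyl group change partner: the C3-C7 bond breaks and the C3-C6 bond forms. In the same step C9-C6 drops to a single bond and C9-N4 rises to a double bond. The product `C[C-:7]=[N+:4]=[C:9](O)[CH2:6][CH2:3]C` is an open chain too. The new bond C3-C6 makes a propyl chain on C9, attached through C6. N4 now bears double bonds to both C7 and C9 and a formal positive charge, and C7, with its methyl group as its one carbon substituent, bears a formal negative charge. On geometries from B3LYP-D3(BJ)/def2-SVP throughout: electronic energies in the gas phase, with barriers from the minimum at the reactant end of the path. +5.7 kcal/mol: by so much this step's barrier moves from B3LYP-D3(BJ)/def2-SVP, 86.0 kcal/mol, to ωB97M-V/def2-TZVP, 91.7 kcal/mol. The 38 steps of its class computed alike show +5.1 kcal/mol in the median for that change, eight of ten between +2.8 kcal/mol and +7.4 kcal/mol: this step lies inside that span. An estimate for a next step of the class computed alike: its barrier at B3LYP-D3(BJ)/def2-SVP and the class's median on top, 2.3 kcal/mol either way, for the barrier at ωB97M-V/def2-TZVP; eight of ten or more of the counted steps bear that out. On this step itself the barrier at B3LYP-D3(BJ)/def2-SVP lies 5.7 kcal/mol from the one at ωB97M-V/def2-TZVP; the median added brings it to 91.1 kcal/mol, 0.6 kcal/mol away: within the allowance. The 38 steps counted include this step.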